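`COC(=O)[N:3]=[N+:2]=[N-:7].CS(=O)(=O)/[CH:8]=[CH:6]/C`

Ring first: five atoms, N3, N2 and N7 from the azide and C8 and C6 from the alkene, close up in `COC(=O)[N:3]=[N+:2]=[N-:7].CS(=O)(=O)/[CH:8]=[CH:6]/C>>COC(=O)[N:3]1[N:2]=[N:7][C@@H:8](S(C)(=O)=O)[C@@H:6]1C`. The step drawn here, read from left to right, is a 1,3-dipolar cycloaddition of an azide to an alkene. Reading the drawing: N3 carries the methoxycarbonyl group, C8 the methylsulfonyl group and C6 a methyl group. Two bonds form, N3-C6 and N7-C8. C6-C8 drops to a single bond, and so does N3-N2. All of this passes through one saddle point, and I want to pin down what its barrier means as a number. How high is it? Counted from where? How far does the number move at other levels on the same geometries, and how far once a continuum solvent comes in?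

Unless the sentence names something else, read every energy as electronic energy at ωB97M-V/def2-TZVP on geometries from B3LYP-D3(BJ)/def2-SVP in the gas phase and every barrier as measured from the separated molecules. The calculation puts the saddle point at a 19.6 kcal/mol barrier above the separated molecules, in electronic energy at ωB97M-V/def2-TZVP//B3LYP-D3(BJ)/def2-SVP in the gas phase.

Now the starting point. The two partners also form a complex, a minimum at the reactant end of the path, and that gives the count a second zero. The same saddle point then stands at a 26.4 kcal/mol barrier above the complex of the two partners, in electronic energy at ωB97M-V/def2-TZVP//B3LYP-D3(BJ)/def2-SVP in the gas phase. Note the distance between the two zeros: counted from the complex of the two partners the barrier in electronic energy at B3LYP-D3(BJ)/def2-SVP in the gas phase is 11.1 kcal/mol higher than counted from the separated molecules. The depth of the complex is no sharp number here: in a double-zeta basis close partners borrow each other's basis functions, and that lowers both the complex and the transition state by a few kcal/mol against the separated molecules.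

Next, the same geometries at other levels. The barrier in electronic energy above the separated molecules in the gas phase, always with the saddle point and the minima on both sides as optimised at B3LYP-D3(BJ)/def2-SVP, comes to 11.9 kcal/mol at B3LYP-D3(BJ)/def2-SVP, 17.1 kcal/mol at M06-2X/6-31G(d), 16.9 kcal/mol at PBE0-D3(BJ)/def2-TZVP, 22.3 kcal/mol at ωB97X-D/def2-TZVP and 19.6 kcal/mol at ωB97M-V/def2-TZVP. Each one gets its own comparison with the level of the geometries. First comparison: going from B3LYP-D3(BJ)/def2-SVP to M06-2X/6-31G(d)//B3LYP-D3(BJ)/def2-SVP, in electronic energy in the gas phase, raises the barrier, counted from the separated molecules, by 5.2 kcal/mol. Second comparison: going from B3LYP-D3(BJ)/def2-SVP to PBE0-D3(BJ)/def2-TZVP//B3LYP-D3(BJ)/def2-SVP, in electronic energy in the gas phase, raises the barrier, counted from the separated molecules, by 5.0 kcal/mol. Third comparison: going from B3LYP-D3(BJ)/def2-SVP to ωB97X-D/def2-TZVP//B3LYP-D3(BJ)/def2-SVP, in electronic energy in the gas phase, raises the barrier, counted from the separated molecules, by 10.4 kcal/mol.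

Solvent comes last, in four settings over two solvents. One solvent to begin with: at B3LYP-D3(BJ)/def2-SVP, in electronic energy, a conductor-like polarizable continuum model of acetonitrile in place of the gas phase raises the barrier, counted from the separated molecules, by 2.4 kcal/mol. Same solvent, second model: at B3LYP-D3(BJ)/def2-SVP, in electronic energy, the SMD (solvation model based on density) continuum model of acetonitrile in place of the gas phase moves the barrier, counted from the separated molecules, by 0.7 kcal/mol: the two values count as about the same. Now the other solvent: at B3LYP-D3(BJ)/def2-SVP, in electronic energy, a conductor-like polarizable continuum model of toluene in place of the gas phase raises the barrier, counted from the separated molecules, by 1.4 kcal/mol. Its second model: at B3LYP-D3(BJ)/def2-SVP, in electronic energy, the SMD (solvation model based on density) continuum model of toluene in place of the gas phase moves the barrier, counted from the separated molecules, by 0.3 kcal/mol: the two values count as about the same.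

Where does the step lead? To the closed ring of `COC(=O)N1N=N[C@@H](S(C)(=O)=O)[C@@H]1C`. The path has a reaction energy that comes to -20.8 kcal/mol between the minima at the two ends of the path, in electronic energy at B3LYP-D3(BJ)/def2-SVP in the gas phase. The step has a reaction energy that comes to -24.5 kcal/mol between the minima at the two ends of the path, in electronic energy at ωB97M-V/def2-TZVP//B3LYP-D3(BJ)/def2-SVP in the gas phase.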